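`C/[N:6]=[N+:4](\C)[N-:9]C1CC1.Cl[C:2]#[CH:5]`

If I swap the cyclopropyl group on N9 for a trifluoroacetyl group, what happens to the barrier of this ring closure?

Good question; let us go slowly and begin with what is drawn. The cyclopropyl member runs as `C/[N:6]=[N+:4](\C)[N-:9]C1CC1.Cl[C:2]#[CH:5]>>C[N:6]1[N:4](C)[N:9](C2CC2)[C:2](Cl)=[CH:5]1`. The trifluoroacetyl member starts from `C/[N:6]=[N+:4](\C)[N-:9]C(=O)C(F)(F)F` and meets the same chloroacetylene. In both, N9 carries the formal negative charge and the varied group, and it gains a bond to C2, the carbon bearing chlorine. N6 carries a methyl group and gains a bond to C5, the carbon bearing hydrogen. N4 sits between them with a methyl group and the formal positive charge. N6-C5 and N9-C2 form, and a five-membered ring closes. As drawn, N6-N4 drops to a single bond, and the triple bond C5-C2 becomes a double bond. The varied group stands directly on an atom that gains a bond.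

Here is what the forecaster expected from the structures alone. It reasoned that the cyclopropyl group would leave the negative charge localized on the nitrogen attacking C2. The forecaster reasoned that the carbonyl of the trifluoroacetyl group would pull the lone pair of N9 into conjugation. It thought this would stabilize the separated reactant and spread the charge away from N9. It argued that N9 would have to give up part of that conjugation on the way to the transition state. The forecaster concluded that the cyclopropyl member would have the lower barrier and would lie below the other by a definite gap.

The level is ωB97M-V/def2-TZVP//B3LYP-D3(BJ)/def2-SVP in the gas phase and the energies are given in electronic energy, unless something else is named; a barrier is counted from the separated molecules. Take the direction of the effect. The blind forecast that the cyclopropyl member would have the lower barrier does not hold: the barrier in electronic energy above the separated molecules at ωB97M-V/def2-TZVP//B3LYP-D3(BJ)/def2-SVP in the gas phase for the trifluoroacetyl member, 13.9 kcal/mol, is lower than that for the cyclopropyl member, 15.1 kcal/mol. Next comes its size: the blind forecast of 4.0 kcal/mol for the gap by which the cyclopropyl member would lie below the other, both barriers taken in electronic energy above the separated molecules at ωB97M-V/def2-TZVP//B3LYP-D3(BJ)/def2-SVP in the gas phase, came out 5.2 kcal/mol too large. The barrier in electronic energy above the separated molecules at ωB97M-V/def2-TZVP//B3LYP-D3(BJ)/def2-SVP in the gas phase of the cyclopropyl member lies 1.2 kcal/mol above that of the trifluoroacetyl member.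

Now open up the two transition states. The bond orders are of Wiberg's kind, in the IAO basis, at B3LYP-D3(BJ)/def2-SVP. The transition state is early in both members. The varied group stands on N9. The natural bond to look at is N9-C2, then N6-C5. Side by side, the two members are about the same in the mean share of their change in bond order that the two forming bonds have made, the share of its change in bond order that N6-C5 has made, the share of its change in bond order that N9-C2 has made and the synchronicity, all at the transition state. Within the cyclopropyl member, at the transition state of the cyclopropyl member, N6-C5 and N9-C2 are about equally far along.

Now look at where the step ends: the reaction energy in electronic energy between the separate, relaxed molecules of the two sides at ωB97M-V/def2-TZVP//B3LYP-D3(BJ)/def2-SVP in the gas phase for the cyclopropyl member, -61.5 kcal/mol, is higher than that for the trifluoroacetyl member, -63.2 kcal/mol. A second set of barriers remains for you to compare with the ones above: the barrier in electronic energy above the separated molecules at B3LYP-D3(BJ)/def2-SVP in the gas phase for the cyclopropyl member, 10.7 kcal/mol, is higher than that for the trifluoroacetyl member, 8.3 kcal/mol.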